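Which bonds change in the step `C[C:2](O)([OH:6])[CH:5](O)O.[H]/[N:9]=[CH:1]\C>>C[C:2](O)=[O:6].C[CH:1]([NH2:9])[CH:5](O)O`, and what barrier does it have?

C2 of `C[C:2](O)([OH:6])[CH:5](O)O` bears a methyl group and two hydroxyl groups, one of them O6 with its hydrogen H6, and C2 is bonded to C5. C5 bears two hydroxyl groups and one hydrogen. In the imine `[H]/[N:9]=[CH:1]\C`, C1 bears a methyl group and one hydrogen and is doubly bonded to N9, and N9 bears one hydrogen. Both molecules are drawn neutral and open-chain. A class means here the same pattern of bonds that form, break or change their order, between the same elements; its members are steps of two public data sets, computed anew.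

Four reacting atoms sit in the tetraol, C2, C5, O6 and H6, and two sit in the imine, C1 and N9. C5-C2 breaks, and C5-C1 forms, a new carbon-carbon bond. H6-O6 breaks, and N9-H6 forms, a new bond between nitrogen and hydrogen. C2-O6 rises to a double bond, and C1-N9 drops to a single bond. At the saddle point the reacting atoms C5, C2, O6, H6, N9 and C1 form a ring of six atoms. C5 keeps its two hydroxyl groups and its hydrogen, and the other hydroxyl group on C2 stays in place. The products are acetic acid, `C[C:2](=[O:6])O`, whose C2 now bears O6 as its carbonyl oxygen, and the amino diol `C[CH:1]([NH2:9])[CH:5](O)O`, whose C1 now bears C5 and whose N9 is an amino group holding the former H6.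

Geometries from B3LYP-D3(BJ)/def2-SVP; on them electronic energies in the gas phase, barriers from the separated molecules. The barrier of this step: 62.6 kcal/mol at M06-2X/def2-TZVP; 62.5 kcal/mol at ωB97M-V/def2-TZVP; the move, -0.1 kcal/mol. Of its class 130 steps are computed alike: for them that move has a median of +0.6 kcal/mol, and eight of ten lie between -0.6 kcal/mol and +1.4 kcal/mol: this step lies inside that span. Add the class's median to a barrier at M06-2X/def2-TZVP: in eight of ten or more of these steps the sum lay within 1.2 kcal/mol of the barrier at ωB97M-V/def2-TZVP; on a next step of the class allow for as much. On this step itself 62.6 kcal/mol with the median added gives 63.2 kcal/mol, 0.7 kcal/mol from the 62.5 kcal/mol at ωB97M-V/def2-TZVP: within that allowance; taken as it is, the barrier at M06-2X/def2-TZVP misses that at ωB97M-V/def2-TZVP by 0.1 kcal/mol; this step is one of the 130 steps counted.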